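Here is today's case on the board: `[N-:9]=[N+:4]=[O:7].C1COC([C:2]#[CH:1])O1>>C1COC([c:2]2[n:9][n:4][o:7][cH:1]2)O1`. The forecaster thought that the linear nitrogen-nitrogen-oxygen chain on the left would be a very reluctant partner.

As drawn, from left to right, this step is a 1,3-dipolar cycloaddition of nitrous oxide to an alkyne. Partner A is `[N-:9]=[N+:4]=[O:7]`, which bears N4, O7 and N9, and partner B is `[CH:1]#[C:2]C1OCCO1`, which bears C1 and C2.

Read the drawing with me before going further. In partner A, N9 is the end nitrogen, N4 is the middle atom and O7 is the oxygen at the other end. In partner B, C1 is the terminal carbon of the triple bond and carries the hydrogen, while C2 carries the saturated five-membered ring with its two oxygens. Which bonds must form? Two of them, O7-C1 and N9-C2. The product carries two five-membered rings, the old one with its two oxygens and a new one built from the atoms of both partners.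

Now put yourself in the forecaster's place, with only these drawings to go on. How hard should this step be? The forecaster reasoned that partner A would be a stable, closed-shell small molecule with low, strongly held frontier orbitals. It reasoned that the orbital gap to the alkyne would be large. It thought that bending the chain out of linearity would cost a lot of energy before much bonding appeared. The forecaster argued that freezing the two partners into a cyclic arrangement would add an entropy penalty to the barrier.

And what should the saddle point look like? The forecaster reasoned that the weak nitrogen-oxygen bond in the new ring would leave the product only modestly stabilized. It concluded that the transition state should sit late along the path. It pictured the two forming bonds as already fairly short at that point.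

Now you can open the calculation. What do the frontier orbitals of the two partners look like? Partner A has the HOMO of partner A at -9.4 eV at B3LYP-D3(BJ)/def2-SVP and the LUMO of partner A at -0.5 eV at B3LYP-D3(BJ)/def2-SVP. Partner B has the HOMO of partner B at -7.3 eV at B3LYP-D3(BJ)/def2-SVP and the LUMO of partner B at 0.6 eV at B3LYP-D3(BJ)/def2-SVP. Pair them up across the two molecules: the gap from the HOMO of partner B to the LUMO of partner A at B3LYP-D3(BJ)/def2-SVP, 6.8 eV, is smaller than the gap from the HOMO of partner A to the LUMO of partner B at B3LYP-D3(BJ)/def2-SVP, 10.0 eV.

How high is the climb? Here you need the convention: what follows is free energy (low modes after Grimme, 1 atm) at ωB97M-V/def2-TZVP on geometries from B3LYP-D3(BJ)/def2-SVP in the gas phase, with each barrier counted from the complex of the two partners, wherever nothing else is named. The climb comes out as a barrier of 32.4 kcal/mol above the complex of the two partners, in free energy (low modes after Grimme, 1 atm) at ωB97M-V/def2-TZVP//B3LYP-D3(BJ)/def2-SVP in the gas phase. The blind forecast of 40.0 kcal/mol for the barrier in free energy (low modes after Grimme, 1 atm) above the complex of the two partners at ωB97M-V/def2-TZVP//B3LYP-D3(BJ)/def2-SVP in the gas phase was 7.6 kcal/mol too high.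

What lies on the way down? The path runs in one stage. Between its two ends the calculation reports a -38.9 kcal/mol reaction energy between the minima at the two ends of the path, in free energy (low modes after Grimme, 1 atm) at ωB97M-V/def2-TZVP//B3LYP-D3(BJ)/def2-SVP in the gas phase. At this level, the product lies further downhill than the forecaster's guess of only modest stabilization suggested.

Go back up to the top of the climb and take your ruler to the new bonds. The optimised structure has N9-C2 measuring 2.02 Å at the transition state. The forecast of 2.02 Å for N9-C2 was exactly right, which counts as a hit. Its partner bond appears in the same structure, with O7-C1 measuring 2.13 Å. The forecast of 2.28 Å for O7-C1 was 0.15 Å too long, which counts as a hit. For scale, set beside these O7-C1 measuring 1.33 Å at the product end of the path and N9-C2 measuring 1.38 Å.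

One convention comes in before the next numbers: the bond orders are of Wiberg's kind, in the IAO basis and the charges are IAO charges, at B3LYP-D3(BJ)/def2-SVP. What happens to the charge on the four atoms at the ends of the new bonds? Take them in pairs. Oxygen O7 has a charge of -0.29 e on O7 at the reactant end of the path and a charge of -0.27 e on O7 at the transition state. Nitrogen N9 has a charge of -0.18 e on N9 at the reactant end of the path and a charge of -0.15 e on N9 at the transition state. Carbon C1 has a charge of -0.21 e on C1 at the reactant end of the path and a charge of -0.15 e on C1 at the transition state. Carbon C2 has a charge of -0.07 e on C2 at the reactant end of the path and a charge of -0.06 e on C2 at the transition state.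

And how far have the bonds come? The saddle point has a bond order of 0.29 for O7-C1 and a bond order of 0.37 for N9-C2. Look at the old bonds as well, and you find a bond order of 1.43 for O7-N4, a bond order of 2.13 for N4-N9 and a bond order of 2.49 for C1-C2. Now read the new bonds as progress: O7-C1 has made 24% of its change in bond order, and N9-C2 has made 30% of its change in bond order. On average the two forming bonds stand at 27% of their change in bond order. The calculation also assigns a synchronicity of 0.88 at the transition state. The blind forecast that the transition state would be late does not hold: the saddle point is early.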